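In `C=C/[CH:7]=[N+:9](\C)[CH2-:4].CC[C:3]#[CH:8]>>C=C[C@@H:7]1[N:9](C)[CH2:4][CH:8]=[C:3]1CC`, two bonds have to be made, C7-C3 and C4-C8. As drawn, from left to right, this step is a 1,3-dipolar cycloaddition of an azomethine ylide to an alkyne.

What are the two molecules on the left? In the ylide, C7 is double-bonded to N9, and N9 is single-bonded to C4. N9 bears a methyl group and a formal positive charge, C4 is a methylene end with a formal negative charge, and C7 bears a hydrogen and a vinyl group. The alkyne has its triple bond between C3 and C8, with an ethyl group on C3 and a hydrogen on C8.

What stands on the right? One molecule without formal charges, with a five-membered ring of one nitrogen and four carbons: C7, N9, C4, C8 and C3.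

What becomes of the bonds drawn on the left? None of them breaks. C7-N9 drops to a single bond, and C3-C8, triple in the alkyne, is a double bond in the ring.

Which ends are joined? C7-C3 links the vinyl-bearing carbon to the ethyl-bearing carbon, and C4-C8 links the methylene end to the alkyne carbon with the hydrogen. C7 now has four different neighbours and is drawn as a stereocentre of one configuration.

One set of geometries, optimised at B3LYP-D3(BJ)/def2-SVP, serves both levels; electronic energies in the gas phase are used throughout; each reaction energy is taken between the separate, relaxed molecules of the two sides. This step's reaction energy is -77.7 kcal/mol at B3LYP-D3(BJ)/def2-SVP and -83.2 kcal/mol at ωB97M-V/def2-TZVP, a shift of -5.5 kcal/mol. Over 482 counted steps of this class, shifts run from -5.5 kcal/mol to -1.4 kcal/mol in eight cases of ten, with a median of -3.8 kcal/mol; among those counted, this step lies at the lower end of that span. For a further step of this class, the class's rule gives that step's reaction energy at ωB97M-V/def2-TZVP as the one at B3LYP-D3(BJ)/def2-SVP less 3.8 kcal/mol; 2.4 kcal/mol is the margin, as far as that span reaches from the median; such a margin covers the move from one level to the other and says nothing of the error left at the second. Applied to this step, the rule turns -77.7 kcal/mol into -81.5 kcal/mol (less 3.8 kcal/mol), where ωB97M-V/def2-TZVP gives -83.2 kcal/mol, 1.7 kcal/mol away, inside the margin.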